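The reactant `CCO[C:7]1=[CH:6][C@@H:2](c2ccccc2)[S:1](=O)(=O)[CH2:3]1` is a five-membered ring with one sulfur atom in it. S1 carries two oxygen atoms and is bonded to C2 and C3. C2 bears a phenyl group and one hydrogen, and C3 is a methylene group. C3 is joined to C7, which bears an ethoxy group and is double-bonded to C6; C6, with its one hydrogen, closes the ring at C2. C6 and C7 are the two carbons of the ring double bond, and neither is bonded to S1. The two carbons on S1 differ in their neighbours: one bears the phenyl group, the other only hydrogens.

The step as drawn is `CCO[C:7]1=[CH:6][C@@H:2](c2ccccc2)[S:1](=O)(=O)[CH2:3]1>>CCO[C:7](/[CH:6]=[CH:2]/c1ccccc1)=[CH2:3].O=[S:1]=O`.

The step drawn here, read from left to right, is a cheletropic loss of sulfur dioxide from a 3-sulfolene to a diene.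

Reading the two sides against each other, C2-S1 and C3-S1 break, and S1 leaves with both its oxygen atoms. In the carbon chain that remains, C2-C6 rises to a double bond, C6-C7 drops to a single bond and C7-C3 rises to a double bond. The ethoxy group stays on C7 and the phenyl group stays on C2. The four carbons C2, C6, C7 and C3 make up the diene, with a methylene end at C3. The drawing leaves open how the two carbon-sulfur bonds are timed and where the highest point of the path comes.

The level is B3LYP-D3(BJ)/def2-SVP in the gas phase and the energies are given in electronic energy, unless something else is named; a barrier is counted from the minimum at the reactant end of the path. The bond orders are of Wiberg's kind, in the IAO basis and the charges are IAO charges.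

The atoms to look at are S1 and its two carbon neighbours, C2 and C3. In the calculation, at 1% of the stretch of the path in which the bonds change the electronic energy at B3LYP-D3(BJ)/def2-SVP in the gas phase is 4.8 kcal/mol above the minimum at the reactant end of the path, with C2-S1 at 1.94 Å (bond order 0.64), C3-S1 at 1.85 Å (0.72).

Where on the path does the transition state lie? The transition state comes at 49% of the stretch of the path in which the bonds change. Judged by how far the bond changes have come, the transition state is central. For the whole path, along the path the bonds change in one stage.

Do C2-S1 and C3-S1 change together or one after the other? Along the path C2-S1 changes before C3-S1. Taking each bond alone, C2-S1 is half changed at 43% of the stretch of the path in which the bonds change, and C3-S1 is half changed at 64% of that stretch.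

Which of the two has come further at the transition state? C2-S1 is further along than C3-S1 at the transition state.

How high is the climb to this point? The calculation gives a barrier of 12.4 kcal/mol in electronic energy above the minimum at the reactant end of the path at B3LYP-D3(BJ)/def2-SVP in the gas phase. Beside it stands a barrier of 25.7 kcal/mol in electronic energy above the minimum at the reactant end of the path at ωB97M-V/def2-TZVP//B3LYP-D3(BJ)/def2-SVP in the gas phase.

Attention returns to S1 and to its bonds with C2 and C3. At 50% of the stretch of the path in which the bonds change the electronic energy at B3LYP-D3(BJ)/def2-SVP in the gas phase is 12.4 kcal/mol above the minimum at the reactant end of the path, with C2-S1 at 2.42 Å (bond order 0.28), C3-S1 at 2.02 Å (0.56).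

At 50% of that stretch the path is not yet at its end: the energy there lies 18.5 kcal/mol above the minimum at the product end of the path. The step has a reaction energy of -6.1 kcal/mol in electronic energy between the minima at the two ends of the path at B3LYP-D3(BJ)/def2-SVP in the gas phase. On the same geometries the more reliable ωB97M-V/def2-TZVP gives this step a reaction energy of +8.0 kcal/mol. In electronic energy the step is therefore uphill, not downhill.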